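The forecaster reasoned from the first sight of `C1CC1/[CH:5]=[CH:3]/[O:2][CH2:8][C:1]#[CH:6]>>C1CC1[C@@H:5]([CH:6]=[C:1]=[CH2:8])[CH:3]=[O:2]` that a strong carbonyl bond should replace the ether linkage and the enol ether. As drawn, from left to right, this step is a propargyl Claisen-type [3,3]-sigmatropic rearrangement to an allene.

The drawing can be read atom by atom. On the left, O2 links two carbon arms. In one arm C3 and C5 are joined by a double bond, and C5 carries the cyclopropyl ring. The other arm is the methylene carbon C8, tied to the alkyne carbons C1 and C6. On the right, C5 holds the cyclopropyl ring, the aldehyde carbon C3 and the allene carbon C6. C5-C6 forms and O2-C8 breaks. C3-O2 rises to a double bond, C5-C3 drops to a single bond, and C8-C1 gains double-bond character. The triple bond C1-C6 becomes a double bond. At the transition state the reacting atoms make a ring of six.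

The forecaster argued that the product should be considerably more stable than the reactant. It reasoned that this gain should pull the transition state toward the reactant side. The cyclopropyl group was thought to stabilise the positive character developing at the enol-ether end, and the forecaster expected this to lower the barrier a little. Forming a bond to the alkyne carbon C6 should be less favourable than forming one to an alkene carbon. The forecaster inferred a barrier from the balance of these effects. The forecaster pictured the carbon-oxygen bond as stretched but still clearly interacting at the transition state. It pictured the new carbon-carbon bond as still long at that point. The forecaster concluded that the transition state would be central, with both bonds partly made and partly broken and the exothermic drive keeping it from looking like the product.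

Now the calculated structures. The optimised reactant has O2-C8 measuring 1.41 Å at the reactant end of the path. The saddle point has O2-C8 measuring 1.81 Å at the transition state. The forecast of 1.95 Å for O2-C8 is 0.14 Å longer than the calculated value and counts as a hit.

The new carbon-carbon link is the next distance to read. At the saddle point the optimised structure has C5-C6 measuring 2.21 Å. The forecast of 2.25 Å for C5-C6 is 0.04 Å longer than the calculated value and counts as a hit. The path closes on C5-C6 measuring 1.52 Å at the product end of the path.

Then the energies. Energies are given in electronic energy at ωB97M-V/def2-TZVP//B3LYP-D3(BJ)/def2-SVP in the gas phase, unless something else is named, and a barrier is counted from the reactant at its lowest located minimum. The balance of the step is a -22.5 kcal/mol reaction energy in electronic energy between the separate, relaxed molecules of the two sides at ωB97M-V/def2-TZVP//B3LYP-D3(BJ)/def2-SVP in the gas phase. For the climb, the calculation gives a barrier in electronic energy above the reactant at its lowest located minimum at ωB97M-V/def2-TZVP//B3LYP-D3(BJ)/def2-SVP in the gas phase that comes to 30.3 kcal/mol. The blind forecast of 28.0 kcal/mol for the barrier in electronic energy above the reactant at its lowest located minimum at ωB97M-V/def2-TZVP//B3LYP-D3(BJ)/def2-SVP in the gas phase lies 2.3 kcal/mol under the calculated value.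

How far have the bonds come at the top of that climb? By bond order is meant the Wiberg bond order in the IAO basis, by charge the IAO charge, at B3LYP-D3(BJ)/def2-SVP. The saddle point carries an O2-C8 bond order of 0.51 at the transition state and a C5-C6 bond order of 0.32. Around the ring, the computed structure has a C3-O2 bond order of 1.36, a C8-C1 bond order of 1.36 and a C5-C3 bond order of 1.46, and the alkyne unit stands at a C1-C6 bond order of 2.45.

The atoms of the breaking bond carry charges too. The reactant end has O2 with a charge of -0.33 e at the reactant end of the path and C8 with a charge of -0.05 e. The saddle point has O2 with a charge of -0.40 e at the transition state and C8 with a charge of -0.12 e.

Last comes the progress of the two main bonds. O2-C8 has made 46% of its change in bond order. C5-C6 has made 32% of its change in bond order. On average the two forming and breaking bonds stand at 39% of their change in bond order. Along the path the bonds change in one stage, with a synchronicity of 0.83 at the transition state. The blind forecast that the transition state would be central does not hold: this is an early transition state.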